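`C1CC[CH:2]=[N+:1]([O-:4])C1.COC[C:8]#[N:6]`

We begin with the ring of five atoms in which the bonds change, O4, N1, C2, N6 and C8, and we write the whole step on the board: `C1CC[CH:2]=[N+:1]([O-:4])C1.COC[C:8]#[N:6]>>COC[C:8]1=[N:6][C@@H:2]2CCCC[N:1]2[O:4]1`. The step drawn here, read from left to right, is a 1,3-dipolar cycloaddition of a nitrone to a cyano group. Partner A is `[O-:4][N+:1]1=[CH:2]CCCC1`, which bears N1, C2 and O4, and partner B is `COC[C:8]#[N:6]`, which bears N6 and C8.

Let us read the drawing. Partner A is a six-membered ring, with C2 double-bonded to N1; N1 bears the formal positive charge, and O4 on it bears the formal negative charge. Partner B has a methylene carrying a methoxy group on C8, and C8 is triple-bonded to N6. On the right, C2-N6 and O4-C8 are new bonds, C2-N1 drops to a single bond, and N6-C8 is drawn double. Two bonds form in this one drawing, which leaves us several questions. How long are the new bonds at the saddle point, and how far has each come? Which partner gives electrons? What does the shape change cost, and how high is the barrier?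

Take the lengths. The optimised saddle point has lengths of 2.06 Å for C2-N6 and 1.79 Å for O4-C8 at the transition state, and the closed ring has C2-N6 at 1.46 Å at the product end of the path and O4-C8 at 1.36 Å. To measure progress we need a convention: by bond order is meant the Wiberg bond order in the IAO basis, by charge the IAO charge, at B3LYP-D3(BJ)/def2-SVP. Here the bond order of O4-C8 at the transition state, 0.50, is larger than that of C2-N6, 0.39. C2-N6 has made 39% of its change in bond order at the transition state, and O4-C8 has made 47% of its change in bond order. The other three bonds on our list stand at this point as C2-N1 with a bond order of 1.37, N6-C8 with a bond order of 2.36 and O4-N1 with a bond order of 1.10. The two forming bonds have made 43% of their change in bond order on average. Along the reaction coordinate, the saddle point is central, and along the path the bonds change in one stage.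

Now the direction of electron flow. Partner A has given up 0.13 e of charge at the transition state, and partner B has taken up 0.13 e of charge at the transition state. Turning to the frontier orbitals, the gap from the HOMO of partner B to the LUMO of partner A at B3LYP-D3(BJ)/def2-SVP, 7.6 eV, is larger than the gap from the HOMO of partner A to the LUMO of partner B at B3LYP-D3(BJ)/def2-SVP, 5.7 eV.

Energies come onto the board next, so we fix their meaning: unless something else is named, an energy here is a free energy (harmonic, 1 M) at ωB97M-V/def2-TZVP on geometries from B3LYP-D3(BJ)/def2-SVP in the gas phase and a barrier is counted from the complex of the two partners. What does bending each partner into shape cost? In the calculation, the electronic distortion energy of partner A at B3LYP-D3(BJ)/def2-SVP in the gas phase, 21.5 kcal/mol, is larger than that of partner B, 10.0 kcal/mol. Between the bent partners we find an electronic interaction energy of -25.3 kcal/mol between the two distorted partners at the transition state at B3LYP-D3(BJ)/def2-SVP in the gas phase.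

How high is the climb? The calculation gives a barrier of 22.7 kcal/mol in free energy (harmonic, 1 M) above the complex of the two partners at ωB97M-V/def2-TZVP//B3LYP-D3(BJ)/def2-SVP in the gas phase. Where does the step end? It ends with a -10.9 kcal/mol reaction energy in free energy (harmonic, 1 M) between the minima at the two ends of the path at ωB97M-V/def2-TZVP//B3LYP-D3(BJ)/def2-SVP in the gas phase.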